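One molecule, two exits. I start from `O=C(C(F)(F)F)[C@H:7]1[CH:4]=[CH:9][CH2:6]1`. I read the ring off the drawing: C7, C4, C9 and C6 make a four-membered ring. C4 and C9 carry the ring's double bond. C6 is a methylene carbon. C7 holds one hydrogen and the carbonyl group, and the carbonyl carbon holds the trifluoromethyl group. C7 is a stereocentre as drawn.

Now the two paths. One goes `O=C(C(F)(F)F)[C@H:7]1[CH:4]=[CH:9][CH2:6]1>>O=C(C(F)(F)F)/[CH:7]=[CH:4]/[CH:9]=[CH2:6]`, and I call it the E-alkene path, with `C=C/C=C/C(=O)C(F)(F)F` as its product side. The other goes `O=C(C(F)(F)F)[C@H:7]1[CH:4]=[CH:9][CH2:6]1>>O=C(C(F)(F)F)/[CH:7]=[CH:4]\[CH:9]=[CH2:6]`. That is the Z-alkene path, with `C=C/C=C\C(=O)C(F)(F)F` as its product side.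

I list the bond changes once. They are the same on both paths. C7-C6 breaks. C7-C4 rises to a double bond. C9-C6 rises to a double bond. C4-C9 drops to a single bond. That makes one bond broken and none formed as drawn, with three bonds changing order. C6 ends as the methylene end of an open chain of four carbons. C7 ends as an alkene carbon next to the carbonyl group. The fork lies in one place: the double bond at C7-C4 belongs to the E-alkene on one path and to the Z-alkene on the other.

That leaves four questions open. How long is C7-C6 at each transition state? How high is each barrier? Do the charges on the two carbons of that bond differ between the paths? What reaction energy does each path come to?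

I settle the terms for the charges now. By bond order is meant the Wiberg bond order in the IAO basis, by charge the IAO charge, at B3LYP-D3(BJ)/def2-SVP.

I take the breaking bond and measure it on the E-alkene path. The optimised structure there shows C7-C6 at 2.15 Å at the E-alkene transition state. I turn to the Z-alkene path. Its optimised structure shows C7-C6 at 2.18 Å at the Z-alkene transition state. How far have the two paths come at these points? The transition state is central in both paths.

Now the heights. I fix the convention and then read both paths. The level is ωB97M-V/def2-TZVP//B3LYP-D3(BJ)/def2-SVP in the gas phase and the energies are given in electronic energy, unless something else is named; a barrier is counted from the reactant at its lowest located minimum. Both paths leave the same molecule, and I set them side by side. The barrier in electronic energy above the reactant at its lowest located minimum at ωB97M-V/def2-TZVP//B3LYP-D3(BJ)/def2-SVP in the gas phase on the E-alkene path, 33.8 kcal/mol, and that on the Z-alkene path, 33.6 kcal/mol, are about the same. Next the gap itself. The barrier in electronic energy above the reactant at its lowest located minimum at ωB97M-V/def2-TZVP//B3LYP-D3(BJ)/def2-SVP in the gas phase of the Z-alkene path and that of the E-alkene path lie 0.2 kcal/mol apart, which counts as about the same. Can I name one path on these barriers? The Z-alkene path and the E-alkene path lie too close to name a winner.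

I go on to the transition states themselves, one atom at a time. What about the methylene carbon? The charge on C6 at the E-alkene transition state, -0.20 e, and that at the Z-alkene transition state, -0.20 e, are about the same. And the carbon that holds the carbonyl group? The calculation has -0.19 e on C7 at the E-alkene transition state, and it has -0.17 e on C7 at the Z-alkene transition state.

I still owe the last question, on the two ends of each reaction. The reaction energy in electronic energy between the separate, relaxed molecules of the two sides at ωB97M-V/def2-TZVP//B3LYP-D3(BJ)/def2-SVP in the gas phase on the E-alkene path, -12.1 kcal/mol, is lower than that on the Z-alkene path, -10.5 kcal/mol.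

One check remains, on the geometry's own level. The barrier in electronic energy above the reactant at its lowest located minimum at B3LYP-D3(BJ)/def2-SVP in the gas phase on the E-alkene path, 30.2 kcal/mol, and that on the Z-alkene path, 30.6 kcal/mol, are about the same.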